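`c1ccc(C[C:7]2=[CH:1][CH:2]=[CH:5][CH2:8][S:4]2)cc1>>c1ccc(C[C:7](=[S:4])/[CH:1]=[CH:2]\[CH:5]=[CH2:8])cc1`

`COC(=O)[C:7]1=[CH:1][CH:2]=[CH:5][CH2:8][S:4]1>>COC(=O)[C:7](/[CH:1]=[CH:2]\[CH:5]=[CH2:8])=[S:4]`

Read from left to right, both reactions drawn here are of one class: each is a six-electron ring opening of a 2H-thiopyran, in which the bond from sulfur to the saturated ring carbon breaks, to an open-chain thiocarbonyl compound with a cis middle double bond.

The single change between the two structures is the group on C7: the benzyl member carries a benzyl group there, joined through its methylene carbon, and the methoxycarbonyl member carries an ester group, joined through its carbonyl carbon. Each reactant is a ring of six atoms, five carbons and one sulfur. Going round the ring, the atoms run S4, C7, C1, C2, C5, C8 and back to S4. C8 is the saturated methylene carbon, and C1-C7 and C5-C2 are the two ring double bonds. In both members S4-C8 breaks, and no new bond joins two atoms that were apart. Along the chain, S4-C7 rises to a double bond, C1-C7 drops to a single bond, C2-C1 rises to a double bond, C5-C2 drops to a single bond, and C8-C5 rises to a double bond. C7 is bonded to S4, one end of the breaking bond, so the changed group stands next to that bond, and C7 keeps all its neighbours. Each product is an open chain ending in a methylene at C8, with S4 doubly bonded to C7, the carbon that carries the benzyl or ester group.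

Both levels are asked on one set of geometries, optimised at B3LYP-D3(BJ)/def2-SVP; no lower barrier is named where the two lie within 1.0 kcal/mol; the numbers compared are electronic energies in the gas phase; a barrier means, for both members, the height above the reactant at its lowest located minimum.

At M06-2X/def2-TZVP, the benzyl member has a barrier of 32.1 kcal/mol and the methoxycarbonyl member one of 34.7 kcal/mol: the benzyl member has the lower one, by 2.6 kcal/mol.

At ωB97M-V/def2-TZVP the calculation gives 33.3 kcal/mol for the benzyl member and 35.8 kcal/mol for the methoxycarbonyl member: the two lie 2.5 kcal/mol apart, and the benzyl member has the lower barrier.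

From M06-2X/def2-TZVP to ωB97M-V/def2-TZVP the benzyl member's barrier moves by +1.2 kcal/mol and the methoxycarbonyl member's by +1.1 kcal/mol; the gap, the methoxycarbonyl member's barrier less the benzyl member's, goes from +2.6 kcal/mol to +2.5 kcal/mol: a move of 0.1 kcal/mol.

Taking the counted pairs of the class together, 263 pairs of 242 reactions, the median size of a barrier's move is 1.2 kcal/mol, that of a gap's move 0.2 kcal/mol; 0.4 kcal/mol or less holds for eight of ten gaps; 154 of the pairs have a gap that is called at M06-2X/def2-TZVP: at ωB97M-V/def2-TZVP the order is kept in 148 of these, turned round in none and too close to call in 6; the count holds this pair too.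

Turning to a further pair of the class, the estimate of the gap at ωB97M-V/def2-TZVP is the gap at M06-2X/def2-TZVP, to within 0.4 kcal/mol in eight cases of ten; a single barrier is another matter: its median move, 1.2 kcal/mol, is at least twice the gap's, 0.2 kcal/mol; none of these numbers says how accurate either level is.

Worked on this pair: a move of 0.1 kcal/mol, within the 0.4 kcal/mol that eight of ten keep; and the order stands: the lower barrier is the benzyl member's at M06-2X/def2-TZVP and at ωB97M-V/def2-TZVP.

How often such an estimate holds was counted on some computed cases of the class; for further cases it may hold less often.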